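Student: If a paper quotes one barrier for this rearrangement, how far does that number depend on the level it was taken at?

Tutor: Let us begin with the molecule as drawn, `O=C(C(F)(F)F)/[CH:9]=[CH:4]/[CH2:2][O:3][CH:1]=[CH2:8]`. A vinyl group, C8 and C1, hangs on the ether oxygen O3. O3 is bonded to the methylene carbon C2, which is bonded to C4, and C4 is doubly bonded to C9. On C9 sits a ketone carbonyl that carries a trifluoromethyl group. Nothing but hydrogen stands on C8, C1, C2 and C4.

Now read the product, `O=C(C(F)(F)F)[C@@H:9]([CH2:8][CH:1]=[O:3])[CH:4]=[CH2:2]`. C8-C9 forms. O3-C2 breaks. C1-O3 rises to a double bond, which makes an aldehyde, and C2-C4 rises to a double bond, which makes a terminal vinyl group. C8-C1 drops to a single bond, and C4-C9 drops to a single bond. C9 now bears four different groups and is a stereocentre. At the saddle point the reacting atoms form a ring of six atoms, in a chair shape.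

The saddle point and the minima on both sides were optimised at B3LYP-D3(BJ)/def2-SVP, and every other level is a single point on those geometries. Before any energy, the convention: what follows is electronic energy at B3LYP-D3(BJ)/def2-SVP in the gas phase wherever nothing else is named, with each barrier counted from the reactant at its lowest located minimum.

What does going from the geometry's own level to each other level do to the barrier? How high is the barrier at each of them? Does the reaction energy depend on the level as well? We take the levels one name after another.

For the Minnesota level, set against B3LYP-D3(BJ)/def2-SVP, M06-2X/6-31G(d)//B3LYP-D3(BJ)/def2-SVP raises the barrier, counted from the reactant at its lowest located minimum, by 6.3 kcal/mol, both in electronic energy in the gas phase. Next in line, set against B3LYP-D3(BJ)/def2-SVP, PBE0-D3(BJ)/def2-TZVP//B3LYP-D3(BJ)/def2-SVP raises the barrier, counted from the reactant at its lowest located minimum, by 2.5 kcal/mol, both in electronic energy in the gas phase. Then come the two range-separated levels. For one of them, set against B3LYP-D3(BJ)/def2-SVP, ωB97M-V/def2-TZVP//B3LYP-D3(BJ)/def2-SVP raises the barrier, counted from the reactant at its lowest located minimum, by 6.4 kcal/mol, both in electronic energy in the gas phase. For its neighbour, set against B3LYP-D3(BJ)/def2-SVP, ωB97X-D/6-311+G(d,p)//B3LYP-D3(BJ)/def2-SVP raises the barrier, counted from the reactant at its lowest located minimum, by 5.7 kcal/mol, both in electronic energy in the gas phase.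

With the shifts told, here are the barriers themselves in the same sequence of levels: the barrier in electronic energy above the reactant at its lowest located minimum in the gas phase, always with the saddle point and the minima on both sides as optimised at B3LYP-D3(BJ)/def2-SVP, comes to 29.1 kcal/mol at B3LYP-D3(BJ)/def2-SVP, 35.5 kcal/mol at M06-2X/6-31G(d), 31.6 kcal/mol at PBE0-D3(BJ)/def2-TZVP, 35.5 kcal/mol at ωB97M-V/def2-TZVP and 34.8 kcal/mol at ωB97X-D/6-311+G(d,p).

The reaction energies get a paragraph of their own. The geometry's own level yields a reaction energy of -13.0 kcal/mol in electronic energy between the separate, relaxed molecules of the two sides at B3LYP-D3(BJ)/def2-SVP in the gas phase. The Minnesota single points lead to a reaction energy of -13.4 kcal/mol in electronic energy between the separate, relaxed molecules of the two sides at M06-2X/6-31G(d)//B3LYP-D3(BJ)/def2-SVP in the gas phase. After that stands a reaction energy of -12.7 kcal/mol in electronic energy between the separate, relaxed molecules of the two sides at PBE0-D3(BJ)/def2-TZVP//B3LYP-D3(BJ)/def2-SVP in the gas phase. The calculation then finds a reaction energy of -14.5 kcal/mol in electronic energy between the separate, relaxed molecules of the two sides at ωB97M-V/def2-TZVP//B3LYP-D3(BJ)/def2-SVP in the gas phase. The remaining single points come out with a reaction energy of -15.1 kcal/mol in electronic energy between the separate, relaxed molecules of the two sides at ωB97X-D/6-311+G(d,p)//B3LYP-D3(BJ)/def2-SVP in the gas phase.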